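I begin with what the forecaster could see. It had the structures, the bonds that change, the level, the medium and the question. It had no number from the calculation. I take the same seat and look at the drawing. The reaction as drawn is `Cc1ccc(-[n:6]2[n:5][n:7][c:3](C)[n:4]2)cc1>>Cc1ccc([N-:6][N+:4]#[C:3]C)cc1.[N:5]#[N:7]`.

As drawn, from left to right, this step is a loss of dinitrogen from a 2,5-disubstituted tetrazole to a nitrile imine.

I read the ring. It has five atoms: four nitrogens and one carbon. N6 carries the aryl group. C3 carries the methyl group. Going round, N6 is joined to N5, N5 to N7, N7 to C3, C3 to N4, and N4 back to N6. Two bonds break, C3-N7 and N6-N5. They are the two bonds that tie N5 and N7 to the rest of the ring. N5 and N7 leave as dinitrogen. N6, N4 and C3 remain as a chain, with the aryl group at one end and the methyl group at the other. The product drawing puts a formal negative charge on N6, a formal positive charge on N4 and a triple bond between N4 and C3.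

Now the forecaster's line on the cost. The forecaster reasoned that the ring would have to give up its stabilisation while the new triple bond was still incomplete. It reasoned that the payoff would arrive only toward the end of the path. It expected the aryl group on N6 to spread the growing negative charge. It expected the methyl group on C3 to help the growing positive character there a little. The forecaster concluded that these two groups would lower the barrier somewhat and would not make it small.

Then the bonds. The forecaster expected a concerted cleavage that would be slightly uneven. It mistook C3-N7 for the weaker bond, though an N-N bond such as N6-N5 is normally weaker than a comparable C-N bond. It reasoned that growing triple-bond character toward N4 would assist the cleavage of C3-N7. It expected C3-N7 to stretch a little less than N6-N5, since N6 would be released as an aryl-stabilised anionic nitrogen.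

Last, the look of the saddle point. The forecaster expected a central transition state. It reasoned that paying for the ring ahead of the triple bond would put the saddle point mid-path.

That is the forecast. Now I turn to the calculation, one question at a time.

How high is the climb? What follows is electronic energy at ωB97M-V/def2-TZVP on geometries from B3LYP-D3(BJ)/def2-SVP in the gas phase wherever nothing else is named, with each barrier counted from the minimum at the reactant end of the path. In the calculation, the barrier in electronic energy above the minimum at the reactant end of the path in the gas phase, always with the saddle point and the minima on both sides as optimised at B3LYP-D3(BJ)/def2-SVP, comes to 39.7 kcal/mol at B3LYP-D3(BJ)/def2-SVP, 36.3 kcal/mol at B3LYP-D3(BJ)/def2-TZVP, 48.3 kcal/mol at M06-2X/6-31G(d), 47.4 kcal/mol at ωB97X-D/def2-TZVP and 47.4 kcal/mol at ωB97M-V/def2-TZVP. The blind forecast of 37.0 kcal/mol for the barrier in electronic energy above the minimum at the reactant end of the path at ωB97M-V/def2-TZVP//B3LYP-D3(BJ)/def2-SVP in the gas phase lies 10.4 kcal/mol under the calculated value.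

What does the whole step cost? The computed step carries a 21.7 kcal/mol reaction energy in electronic energy between the minima at the two ends of the path at ωB97M-V/def2-TZVP//B3LYP-D3(BJ)/def2-SVP in the gas phase.

Next, the two breaking bonds. The starting ring has C3-N7 at 1.36 Å at the reactant end of the path and N6-N5 at 1.33 Å. How far does C3-N7 stretch? The optimised structure has C3-N7 at 1.78 Å at the transition state. The forecast of 1.95 Å for C3-N7 is 0.17 Å longer than the calculated value.

The other bond gets the same question. The calculation places N6-N5 at 2.19 Å. The forecast of 2.05 Å for N6-N5 is 0.14 Å shorter than the calculated value and counts as a hit.

I want charges and bond orders now. Bond orders are Wiberg bond orders in the IAO basis and charges are IAO charges, at B3LYP-D3(BJ)/def2-SVP. The aryl-bearing atom comes with a pair of computed values: N6 with a charge of 0.15 e at the reactant end of the path and N6 with a charge of -0.18 e at the transition state. At the ring carbon I find C3 with a charge of 0.19 e at the reactant end of the path and C3 with a charge of 0.12 e at the transition state. On these charges, the forecast of growing positive character at C3 does not hold. One atom of the departing pair has N5 with a charge of -0.10 e at the reactant end of the path and N5 with a charge of -0.04 e at the transition state. Its partner has N7 with a charge of -0.21 e at the reactant end of the path and N7 with a charge of -0.06 e at the transition state.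

Now the four bonds on my list. The breaking pair shows a bond order of 0.53 for C3-N7 and a bond order of 0.31 for N6-N5. The remaining two show a bond order of 1.90 for C3-N4 and a bond order of 2.51 for N5-N7.

What is the shape of the path? The path runs in one stage. Along the path N6-N5 changes before C3-N7. The computed structure has a synchronicity of 0.88 at the transition state.

How far have the breaking bonds come? C3-N7 has made 60% of its change in bond order at the transition state. N6-N5 has made 76% of its change in bond order. The two breaking bonds have made 68% of their change in bond order on average.

Where on the path does the saddle point sit? The blind forecast that the transition state would be central does not hold: this is a late transition state.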